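`CC(C)/[CH:3]=[S+:7]/[O-:6].C/[CH:9]=[CH:2]/c1ccco1>>CC(C)[C@@H:3]1[S:7][O:6][C@H:9](C)[C@H:2]1c1ccco1`

`CC(C)/[CH:3]=[S+:7]/[O-:6].C/[CH:9]=[CH:2]/C(F)(F)F>>CC(C)[C@H:3]1[S:7][O:6][C@@H:9](C)[C@@H:2]1C(F)(F)F`

The two reactions drawn here belong to one class: read from left to right, each is a 1,3-dipolar cycloaddition of a sulfine (a thiocarbonyl oxide) to an alkene.

The single change between the two structures is the group on C2, an alkene carbon that receives one of the new bonds: the 2-furyl member carries a furan ring there, joined through the ring carbon next to the ring oxygen, and the trifluoromethyl member carries a carbon bearing three fluorine atoms. All else is drawn alike. In both members the sulfine has C3, bearing a hydrogen and an isopropyl group, doubly bonded to S7, and S7 is bonded to O6, with a formal positive charge on S7 and a formal negative charge on O6. The alkene has its double bond between C2 and C9, and C9 bears a hydrogen and a methyl group. Two bonds form in each member: C3-C2 and O6-C9. No bond is drawn as breaking. C3-S7 drops to a single bond. C2-C9 drops to a single bond. Each product is an uncharged saturated ring of five atoms, running C3, S7, O6, C9, C2, with a defined configuration drawn at the three ring carbons.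

Electronic energy and the gas phase apply to every barrier here; no structure is optimised anew for either level: the geometries are those of B3LYP-D3(BJ)/def2-SVP; a barrier means, for both members, the height above the separated molecules; a gap is called only where it is larger than 1.0 kcal/mol. The members are compared by their endo transition states, and the exo ones are left out. Endo and exo go by the alkene's methyl group here, and not by its trifluoromethyl or aryl group. The 2-furyl member comes to a barrier of 7.8 kcal/mol at B3LYP-D3(BJ)/def2-SVP, the trifluoromethyl member to one of 5.8 kcal/mol: the two lie 2.0 kcal/mol apart, and the trifluoromethyl member has the lower barrier. At B3LYP-D3(BJ)/def2-TZVP the barrier is 17.1 kcal/mol for the 2-furyl member and 16.4 kcal/mol for the trifluoromethyl member, a gap of 0.7 kcal/mol: too close to call. Set against B3LYP-D3(BJ)/def2-SVP, B3LYP-D3(BJ)/def2-TZVP moves the 2-furyl member's barrier by +9.3 kcal/mol and the trifluoromethyl member's by +10.6 kcal/mol; with its sign, as the trifluoromethyl member's barrier less the 2-furyl member's, the gap reads -2.0 kcal/mol and then -0.7 kcal/mol: a move of 1.3 kcal/mol. Across 435 counted pairs of 354 reactions in this class, the same change of level moves a barrier by 9.1 kcal/mol in the median and a pair's gap by 0.9 kcal/mol, sizes without sign; eight of ten gaps move by 1.5 kcal/mol or less; of the 296 pairs whose gap is called at B3LYP-D3(BJ)/def2-SVP, the order at B3LYP-D3(BJ)/def2-TZVP is the same in 242, the reverse in none and too close to call in 54; the count takes in this pair too. When a further pair of the class is taken up, the gap at B3LYP-D3(BJ)/def2-TZVP is usually found within 1.5 kcal/mol of the gap at B3LYP-D3(BJ)/def2-SVP; the barriers themselves move at least twice as far: 9.1 kcal/mol in the median against 0.9 kcal/mol; these numbers are on the change of level alone, not on how true either level is. Worked on this pair: a move of 1.3 kcal/mol, within the allowance of 1.5 kcal/mol; the pair's order, called at B3LYP-D3(BJ)/def2-SVP, comes too close to call at B3LYP-D3(BJ)/def2-TZVP.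

How often such an estimate holds was counted on some computed cases of the class; for further cases it may hold less often.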